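`C[n:1]1[n:5][n:9][c:7](-c2ccc(-c3ccc(F)cc3)cc2)[n:8]1`

A methyl group sits on N1 and a biaryl group on C7, in the reaction as drawn: `C[n:1]1[n:5][n:9][c:7](-c2ccc(-c3ccc(F)cc3)cc2)[n:8]1>>C[N-:1][N+:8]#[C:7]c1ccc(-c2ccc(F)cc2)cc1.[N:5]#[N:9]`. The biaryl group is a phenylene ring bonded to C7, with a fluorophenyl ring attached para to that link, and the fluorine stands para on its own ring as well. The reactant is a tetrazole, a five-membered ring of four nitrogens and one carbon, and it carries no formal charges as drawn. Round the ring the order is N1, N5, N9, C7, N8. N8 has no substituent and stands between the two substituted ring atoms, while N5 and N9 are the unsubstituted pair on the other side. Two ring bonds break in this step: C7-N9 and N1-N5. That cuts the N5 and N9 pair out of the ring, and it leaves as free dinitrogen, with N5-N9 rising to a triple bond. No bond forms between atoms that were apart in the reactant. The other product is an open-chain nitrile imine, where C7-N8 rises to a triple bond. N8 now bears a formal positive charge and N1 a formal negative charge.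

We have computed 49 reactions of this reaction's class ourselves and counted them into a card (a summary in numbers, counted over reactions of one class); as drawn, each of them is a loss of dinitrogen from a 2-substituted tetrazole to a nitrile imine; without exception they start from a 2,5-disubstituted tetrazole; each holds 18 to 23 non-hydrogen atoms in all. Electronic energies throughout, at ωB97M-V/def2-TZVP//B3LYP-D3(BJ)/def2-SVP in the gas phase; barriers are measured from the minimum at the reactant end of the path. With 46.6 kcal/mol as their median, eight of ten of the card's barriers fall between 44.8 kcal/mol and 52.0 kcal/mol. Tried on its own members, each left out in turn, the median of the others misses the calculated barrier by 1.6 kcal/mol on the mean; 76% of these estimates lie within two kcal/mol. Made without this reaction, the estimate is 46.6 kcal/mol. The calculation on this reaction itself puts the barrier at 51.9 kcal/mol. This barrier lies at the upper edge of the span in which eight of ten of the card's barriers lie, within 0.1 kcal/mol of that end. At 5.3 kcal/mol too low, the estimate's miss is larger than the card's mean error of 1.6 kcal/mol. At the saddle point, in eight of ten of the card's reactions C7-N9 measures between 1.77 Å and 1.83 Å; the card's estimate is 1.78 Å, the calculated length 1.83 Å; in eight of ten of the card's reactions N1-N5 measures between 2.16 Å and 2.34 Å; the card's estimate is 2.21 Å, the calculated length 2.15 Å.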